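Student: What happens to the atoms along `CC(C)(C)[C:4](=[O:3])[N-:9][N+:5]#[C:1]c1ccc(C#N)cc1>>CC(C)(C)[c:4]1[o:3][c:1](-c2ccc(C#N)cc2)[n:5][n:9]1`?

Tutor: How far apart are C1 and O3 at the top of the climb, and what does that climb cost? Let us read the drawing and take the answers in their turn. As drawn, from left to right, this step is a ring closure of an N-acyl nitrile imine to a 1,3,4-oxadiazole.

On the left stands an open chain. A tert-butyl group sits on the carbonyl carbon C4, which carries O3 and is bonded to N9. N9 bears the formal negative charge and is bonded to N5, which bears the formal positive charge. N5 is joined by a triple bond to C1, and C1 carries a benzene ring with a cyano group at its para position.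

On the right stands a five-membered ring. Its members are C4, O3, C1, N5 and N9, with the tert-butyl group still on C4 and the benzene ring still on C1. Comparing the two drawings, one bond forms, C1-O3, and no bond breaks. The other changes lie in the bonds as drawn: C4-O3 drops to a single bond, N9-C4 rises to a double bond, and C1-N5 is drawn triple on the left and double on the right.

That leaves three questions. How much of C1-O3 exists at the saddle point? Where do the other three bonds stand by then? Does charge shift on the two closing atoms?

For what comes next, the charges are IAO charges and the bond orders are of Wiberg's kind, in the IAO basis, at B3LYP-D3(BJ)/def2-SVP. The optimised saddle point has C1-O3 measuring 2.31 Å at the transition state. The closed ring has C1-O3 measuring 1.36 Å at the product end of the path. The saddle point shows C1-O3 with a bond order of 0.21 at the transition state, and C1-O3 has made 16% of its change in bond order. For the bonds that are redrawn, the calculation has N9-C4 with a bond order of 1.19, C1-N5 with a bond order of 2.18 and C4-O3 with a bond order of 1.65. The transition state is early. The path runs in one stage.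

Now the charges on the closing pair. The open chain carries 0.09 e on C1 at the reactant end of the path and -0.46 e on O3. Beside them stand 0.17 e on C1 at the transition state and -0.45 e on O3.

Now the cost, and where the step ends. Here the level is ωB97M-V/def2-TZVP//B3LYP-D3(BJ)/def2-SVP in the gas phase, the energies are given in electronic energy and a barrier is counted from the reactant at its lowest located minimum, unless something else is named. The open chain faces a barrier that comes to 4.6 kcal/mol in electronic energy above the reactant at its lowest located minimum at ωB97M-V/def2-TZVP//B3LYP-D3(BJ)/def2-SVP in the gas phase. At the end of the step stands a reaction energy that comes to -43.8 kcal/mol in electronic energy between the reactant and the product, each at its lowest located minimum at ωB97M-V/def2-TZVP//B3LYP-D3(BJ)/def2-SVP in the gas phase.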